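Start with the groups as drawn in `COC[C:1](COC)=[C:3]=O.CO[C:9]#[CH:5]>>COC[C:1]1(COC)[C:3](=O)[CH:5]=[C:9]1OC`: two methoxymethyl groups on C1, a methoxy group on C9, a hydrogen on C5, and a doubly bonded oxygen on C3. As drawn, from left to right, this step is a [2+2] cycloaddition of a ketene with an alkyne to a cyclobutenone. One molecule, `COC[C:1](=[C:3]=O)COC`, is the ketene: C1 is double-bonded to C3, and C3 is double-bonded to its oxygen. The other, `[CH:5]#[C:9]OC`, is a terminal alkyne, with C5 as its end carbon and C9 joined through oxygen to a methyl group. Two bonds form. C1-C9 joins the substituted ketene carbon to the alkyne carbon that bears the methoxy group, and C3-C5 joins the ketene's carbonyl carbon to the alkyne's end carbon. C1-C3 drops to a single bond. C5-C9 is a triple bond in the alkyne and a double bond in `COC[C:1]1(COC)[C:3](=O)[CH:5]=[C:9]1OC`. That product has a four-membered ring running C1, C3, C5, C9. C3 is its ketone carbon, C5 and C9 are its alkene carbons, and C1 is bonded to C3, C9 and the two methylene carbons of the side chains. A barrier is counted from the separated molecules; all barriers rest on electronic energies from B3LYP-D3(BJ)/def2-SVP; the structures are the gas-phase ones throughout, and a solvent model is laid on them in single-point calculations. For this step the calculation gives a barrier of 12.1 kcal/mol in the gas phase and of 11.3 kcal/mol in a conductor-like polarizable continuum model of toluene: a change of -0.8 kcal/mol. Among the steps counted for the class, 102 in all, the shift of the barrier has -0.9 kcal/mol as its median and -1.5 kcal/mol to -0.2 kcal/mol as the span of eight in ten; this step belongs to those counted and lies within that span. Turning to a further step of this class, take 0.9 kcal/mol off its barrier in the gas phase to estimate the one in the conductor-like model of toluene, in most cases within 0.7 kcal/mol (so far does the span reach from its median); the margin tells how well the one medium's barrier can stand in for the other's, nothing on the continuum model's accuracy; with 0.7 kcal/mol of margin on 0.9 kcal/mol, eight cases of ten share the sign of the shift, while its size runs from -1.5 kcal/mol to -0.2 kcal/mol: which way is settled, how far is not. Worked through for this step, 12.1 kcal/mol less 0.9 kcal/mol equals 11.2 kcal/mol; the calculation in the conductor-like model of toluene gives 11.3 kcal/mol; the two lie 0.1 kcal/mol apart, inside the margin; with nothing taken off the gap would be 0.8 kcal/mol.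

How often such an estimate holds was counted on some computed cases of the class; for further cases it may hold less often.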